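In `C=[CH:6][NH2:7].N/[CH:1]=[CH:8]\O>>C=[C:6]=[NH:7].N[CH2:1][CH2:8]O`, the bonds to be made are C8-H6 and C1-H7, and the bonds to be broken are C6-H6 and N7-H7. Two carbon-hydrogen bonds form, a carbon-hydrogen bond breaks, a hydrogen-nitrogen bond breaks, a carbon-nitrogen single bond becomes a double bond and a carbon-carbon double bond becomes a single bond: this pattern the step shares with the other members of its class, steps that start from two molecules, all from a public data set, all recomputed alike. For the class it counts which bonds change and which of them share an atom, nothing else in the molecules; no member has more than 10 non-hydrogen atoms. The molecule that gives up both hydrogens is ethenamine, `C=[CH:6][NH2:7]`: C6 carries H6, the nitrogen N7 and a double bond to a terminal methylene carbon, and N7 carries H7 and one further hydrogen. The molecule that takes them up is `N/[CH:1]=[CH:8]\O`, a two-carbon alkene with one group at each end: C1 bears an amino group and one hydrogen, C8 bears a hydroxyl group and one hydrogen, and the two groups are drawn cis across C8-C1. H6 passes from C6 to C8, and H7 passes from N7 to C1. At the saddle point the reacting atoms form a ring of six atoms. One product is the ketenimine `C=[C:6]=[NH:7]`, in which C6 bears no hydrogen and has double bonds to the methylene carbon and to N7, and N7 bears one hydrogen. The other is aminoethanol, `N[CH2:1][CH2:8]O`, in which C1 has gained H7 and C8 has gained H6. Electronic energies in the gas phase, barriers from the separated molecules; both levels on geometries from B3LYP-D3(BJ)/def2-SVP. 59.2 kcal/mol at B3LYP/def2-SVP, 54.6 kcal/mol at B3LYP-D3(BJ)/def2-SVP: this step's barrier moves by -4.6 kcal/mol between the two. Eight of ten of the 62 steps of its class computed alike show a move between -6.9 kcal/mol and -4.6 kcal/mol, with a median of -5.6 kcal/mol: this step lies at the upper edge of that span. For a next step computed alike expect the barrier at B3LYP-D3(BJ)/def2-SVP within 1.3 kcal/mol of its barrier at B3LYP/def2-SVP plus the class's median: of the steps counted, eight of ten or more bear that out. Left as it stands, this step's 59.2 kcal/mol at B3LYP/def2-SVP lies 4.6 kcal/mol from its barrier at B3LYP-D3(BJ)/def2-SVP; the class's median added gives a sum of 53.6 kcal/mol, 1.0 kcal/mol away: within the allowance. This step is itself among the 62 steps counted.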